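Question: for the rearrangement `[H]/[N:1]=[CH:2]/C(C)[C:8](O)([C:5]#C)[OH:4]>>C#[C:5][CH:2](C(C)[C:8](O)=[O:4])[NH2:1]`, state which bonds change, describe the transition state, and give the energies of the step.

Two bonds have to be made and two have to be broken. C2-C5 forms and N1-H4 forms; C8-C5 breaks and O4-H4 breaks. Beside these four, the drawn structures show that C8-O4 rises to a double bond and that C2-N1 drops to a single bond. In the reactant `[H]/[N:1]=[CH:2]/C(C)[C:8](O)([OH:4])[C:5]#C`, C8 carries two hydroxyl groups and the ethynyl group whose inner carbon is C5, and a carbon bearing a methyl group joins C8 to the imine carbon C2. In the product `C#[C:5][CH:2]([NH2:1])C(C)[C:8](=[O:4])O`, the ethynyl group sits on C2, N1 belongs to an amino group, and C8 is the carbon of a carboxylic acid group. The reacting atoms N1, C2, C5, C8, O4 and H4 form a ring of six atoms at the transition state.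

Three things are open. How long are the four bonds at the saddle point? Has the hydrogen H4 changed partners to the same degree as the carbon C5? What charge sits on the ethynyl carbon while it is held between C8 and C2?

On the geometry, the calculation gives 2.33 Å for C2-C5 and 1.05 Å for N1-H4 and 1.95 Å for C8-C5 and 1.79 Å for O4-H4 at the transition state.

For the degree of change a definition is needed: bond orders are Wiberg bond orders in the IAO basis and charges are IAO charges, at B3LYP-D3(BJ)/def2-SVP on the data set's geometries. For the hydrogen, the calculation finds that O4-H4 stands at 88% of its change in bond order at the transition state, and that N1-H4 stands at 84% of its change in bond order. On these two bonds to H4 set against each other: at the transition state, O4-H4 and N1-H4 are about equally far along. For the carbon, the calculation finds that C8-C5 stands at 50% of its change in bond order at the transition state, and that C2-C5 stands at 18% of its change in bond order. Hydrogen set against carbon: at the transition state, O4-H4 is further along than C8-C5, and at the transition state, C2-C5 is less advanced than N1-H4. The two bonds that change their order show, in the calculation, a bond order of 1.45 for C8-O4 at the transition state and a bond order of 1.60 for C2-N1. On the charge question, the calculation gives C5 with a charge of -0.27 e, next to C8 with a charge of 0.50 e and C2 with a charge of 0.15 e. As to the place of the saddle point between the two sides, on average the four forming and breaking bonds stand at 60% of their change in bond order, and this is a central transition state.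

Now the energies, under this convention: energies are given in electronic energy at B3LYP-D3/TZVP in the gas phase, unless something else is named, and a barrier is counted from the reactant as the data set optimised it on its own. The energies are the RGD1 data set's own, at B3LYP-D3/TZVP; the set assigned the saddle point to this reaction with a trained classifier and reports no path followed from it at a DFT level; bond orders and charges are ours, at B3LYP-D3(BJ)/def2-SVP on the data set's geometries. How high is the climb? The calculation gives a 40.6 kcal/mol barrier in electronic energy at B3LYP-D3/TZVP in the gas phase (above the reactant as the data set optimised it on its own). How do the two sides compare? The calculation gives a reaction energy of -24.5 kcal/mol in electronic energy at B3LYP-D3/TZVP in the gas phase (between the molecules of the two sides, each as the data set optimised it on its own). For the way back the calculation gives a 65.1 kcal/mol reverse barrier in electronic energy at B3LYP-D3/TZVP in the gas phase (above the product as the data set optimised it on its own).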